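Student: Given only the drawn structures of `O=c1[nH]cn[nH]1` and `[H]/N=C/N=N\C=O`, how high would one place the barrier for the ring opening, and what does the transition state look like?

Tutor: Let us take it in the order in which a forecaster took it, somebody who saw only the structures. The forecaster thought at once of a hydrogen shift between two neighbouring atoms joined to a ring cleavage. The labelled reaction is `O=[c:7]1[nH:6][n:8][cH:2][nH:5]1>>[H]/[N:5]=[CH:2]/[N:8]=[N:6]\[CH:7]=O`. In the five-membered ring, H6 sits on N6, and N6 is bonded to the carbonyl carbon C7. In the open chain the former H6 sits on C7. So N6-H6 breaks, C7-H6 forms, and the ring bond C7-N5 breaks.

The forecaster reasoned that a hydrogen passing between adjacent atoms would have to cross a tight three-centre bridge with poor overlap. It reasoned that this should be costly in itself, and that the cost would be compounded by the loss of the ring's cyclic delocalisation. The forecaster thought that the carbonyl group on C7 would help only a little. On the geometry, the forecaster pictured a bridge that would be close to symmetric, and it expected the hydrogen to lie slightly closer to the carbon than to the nitrogen. The forecaster argued that a fragmentation costing so much energy should have its transition state late on the path.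

Now to the calculation, geometry first. At the start it gives an N6-H6 distance of 1.01 Å at the reactant end of the path and a C7-N5 distance of 1.40 Å. The saddle point it finds shows 1.20 Å for C7-H6 and 1.76 Å for N6-H6 and 1.56 Å for C7-N5 at the transition state. The finished formyl group has a C7-H6 distance of 1.11 Å at the product end of the path. The saddle point carries a single imaginary frequency of 433i cm-1, and of the stretching of the three forming and breaking bonds in the imaginary mode, N6-H6 makes up 83%.

How far has each bond gone? A word on terms: by bond order is meant the Wiberg bond order in the IAO basis, by charge the IAO charge, at B3LYP-D3(BJ)/def2-SVP. For the hydrogen's old bond, N6-H6 stands at 84% of its change in bond order at the transition state, and for its new bond, C7-H6 stands at 73% of its change in bond order. For the ring bond, C7-N5 stands at 32% of its change in bond order. The calculation also finds that the bond order of C7-N5 at the transition state, 0.74, is larger than that of N6-H6, 0.14. On the sequence, along the path N6-H6 and C7-H6 change together, and along the path N6-H6 changes before C7-N5. As for the form of the path, the path runs in one stage. The migrating hydrogen carries a charge of 0.30 e on H6 at the reactant end of the path and a charge of 0.15 e on H6 at the transition state.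

Now your question on the height. The convention comes before the number: barriers are counted from the minimum at the reactant end of the path; unless something else is named they are given in electronic energy, in the gas phase, at ωB97M-V/def2-TZVP//B3LYP-D3(BJ)/def2-SVP. The calculation gives an 84.5 kcal/mol barrier in electronic energy above the minimum at the reactant end of the path at ωB97M-V/def2-TZVP//B3LYP-D3(BJ)/def2-SVP in the gas phase. For the whole step it gives a reaction energy of 64.5 kcal/mol in electronic energy between the minima at the two ends of the path at ωB97M-V/def2-TZVP//B3LYP-D3(BJ)/def2-SVP in the gas phase.

That leaves the guesses, one by one. On the height of the climb, the blind forecast of 68.0 kcal/mol for the barrier in electronic energy above the minimum at the reactant end of the path at ωB97M-V/def2-TZVP//B3LYP-D3(BJ)/def2-SVP in the gas phase came out 16.5 kcal/mol too low. On the place of the saddle point along the path, the blind forecast that the transition state would be late holds: the transition state is late. On the new bond to carbon, the blind forecast of 1.32 Å for C7-H6 at the transition state came out 0.12 Å too long, which counts as a hit. On the old bond to nitrogen, the forecast of 1.36 Å for N6-H6 came out 0.40 Å too short.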